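What stands at the reacting atoms? In `N#Cc1cccc([C:7](=[O:9])C(F)(F)F)c1` the carbonyl carbon C7 carries a trifluoromethyl group and a benzene ring, and its third neighbour is O9, joined by a double bond. The ring also bears a cyano group, and one ring carbon lies between that group and the ring carbon bonded to C7. Neither C7 nor O9 bears a hydrogen. In `[CH3:3][OH:8]` the sole carbon, C3, carries three hydrogens, among them H3, and is bonded to O8, which carries H8.

Where do the hydrogens go? The reaction as drawn is `[CH3:3][OH:8].N#Cc1cccc([C:7](C(F)(F)F)=[O:9])c1>>[CH2:3]=[O:8].N#Cc1cccc([C@@H:7](C(F)(F)F)[OH:9])c1`. H3 leaves C3 and ends on C7. H8 leaves O8 and ends on O9. Carbon hands its hydrogen to carbon, and oxygen hands its hydrogen to oxygen.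

What do the two molecules become? The alcohol ends as `[CH2:3]=[O:8]`: C3 keeps its two other hydrogens, and C3 and O8 are joined by a double bond. The ketone ends as `N#Cc1cccc([C@H:7]([OH:9])C(F)(F)F)c1`: C7 and O9 are joined by a single bond, and O9 is now a hydroxyl oxygen. C7 then carries four different groups, namely the aryl ring, the trifluoromethyl group, the former H3 and O9, and the drawing gives this centre one configuration.

What stays untouched? The cyano group, the trifluoromethyl group and the benzene ring appear on both sides as they were, and the bond from C7 to the ring stays in place as well.

How many steps separate the two sides? All of these changes belong to one step, with one saddle point between the minima on its two sides.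

How high is that saddle point?

Each number in a solvent rests on single points at the gas-phase geometries, in electronic energy at B3LYP-D3(BJ)/def2-SVP, and is set against the gas phase; the barrier is counted from the complex of the two partners; up to 0.5 kcal/mol counts as about the same. The calculation finds a barrier of 31.2 kcal/mol in the gas phase for this step. Acetonitrile lowers the barrier by 0.7 kcal/mol in the conductor-like model and lowers it by 1.5 kcal/mol in SMD. Toluene lowers the barrier by 0.3 kcal/mol in the conductor-like model and lowers it by 0.7 kcal/mol in SMD: the first counts as about the same as in the gas phase. In the conductor-like model the barrier comes out about the same in acetonitrile and in toluene: 0.4 kcal/mol apart.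

By charge is meant the IAO charge. The named atoms as drawn are C3, H3, O8 and H8 of the alcohol and C7 and O9 of the ketone; H3-C3 breaks, O8-H8 breaks, H3-C7 forms, H8-O9 forms, C3-O8 rises to a double bond and C7-O9 drops to a single bond. The named atoms bear 0.31 e less charge, whatever its sign, at the transition state than at the reactant end of the path. Take 100 steps computed alike whose named atoms bear over 0.10 e less charge, signs aside, at the transition state: acetonitrile in the conductor-like model lowers the barrier in 31 of them, leaves it about the same in 35 and raises it in 34; this step is among the 31 with the lower barrier; in SMD acetonitrile lowers this step's barrier.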